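`CC(C)[C@H:6]1[O:7][C@H:9]1C`

Let us put the bonds on the board. C6-C9, the carbon-carbon bond of the three-membered ring, breaks. C6-H6 breaks as well, and C9-H6 forms, so the hydrogen moves from one ring carbon to its neighbour. We start from `CC(C)[C@H:6]1[O:7][C@H:9]1C` and we end at `CC(C)[C-:6]=[O+:7][CH2:9]C`. C6 bears an isopropyl group, C9 bears a methyl group, and O7 bridges the two carbons. In the product O7 still holds both carbons, C6 is drawn with a formal negative charge and O7 with a formal positive one. The three reacting atoms C6, H6 and C9 make up a ring of three atoms at the saddle point.

What would one expect from the structures alone? The forecaster reasoned that the ring bond should have to stretch substantially so that the hydrogen can slide across, which should leave the hydrogen in a three-centre bridge. The old bond to hydrogen should be noticeably stretched, and the new one should still be the longer of the two. On that reasoning the breaking bond to hydrogen should have lost more character than the forming bond has gained, and should be the further along.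

Now the geometry, which comes from B3LYP-D3(BJ)/def2-SVP in the gas phase. The saddle point shows C9-H6 at 1.25 Å and C6-H6 at 1.42 Å and C6-C9 at 1.86 Å at the transition state. For the new bond, the forecast of 1.42 Å for C9-H6 came out 0.17 Å too long. For the old bond, the forecast of 1.32 Å for C6-H6 came out 0.10 Å too short, which counts as a hit. How far has each come? By bond order, C6-H6 has come 62% of the way from its reactant to its product Wiberg bond order, and C9-H6 has come 57% of the way from its reactant to its product Wiberg bond order. On the question of which is further, the blind forecast that C6-H6 would be further along than C9-H6 at the transition state does not hold: at the transition state C6-H6 and C9-H6 are about equally far along. The ring bond has its own figure: C6-C9 has come 56% of the way from its reactant to its product Wiberg bond order at the transition state.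

What does the climb cost? The forecaster expected a very costly step: a strong carbon-carbon bond should be lost, the opening of the small ring should compensate only in part, and the product should be a high-energy species with a divalent carbon, helped a little by the neighbouring oxygen and the isopropyl group. At this level we get a barrier of 79.8 kcal/mol in electronic energy above the minimum at the reactant end of the path at B3LYP/def2-SVP//B3LYP-D3(BJ)/def2-SVP in the gas phase, and the step ends at a reaction energy of 36.7 kcal/mol in electronic energy between the minima at the two ends of the path at B3LYP/def2-SVP//B3LYP-D3(BJ)/def2-SVP in the gas phase. Against that, the blind forecast of 68.0 kcal/mol for the barrier in electronic energy above the minimum at the reactant end of the path at B3LYP/def2-SVP//B3LYP-D3(BJ)/def2-SVP in the gas phase came out 11.8 kcal/mol too low.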